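The forecaster thought at once of a group transfer through a ring of six atoms. It pictured the hydrogen shift and the making of the carbon-carbon bond as happening in one cyclic arrangement. What can be read off the structures themselves? The two reactants are `C[C:7](C)=[CH2:4]` and `N=[C:8]=[CH:1][CH2:9]N`, and the one product is `[H]/N=[C:8](\[CH:1]=[CH:9]/N)[C:7](C)(C)[CH3:4]`. Between the reactant picture and the product picture C4-H9 forms, C7-C8 forms and C9-H9 breaks. The atoms H9, C4, C7, C8, C1 and C9 make up the ring. C9 bears an amino group, and C7 bears two methyl groups.

What would one have to know to name a barrier? The forecaster reasoned that the amino group on C9 would lend its lone pair as H9 leaves, so that the bond to hydrogen should loosen readily. It reasoned that the two methyl groups would steady any positive character gathering on C7. It also expected the making of a quaternary carbon beside the imine carbon to cost something. The forecaster judged the barrier to be that of an unactivated step of this type, with the two influences pulling against each other.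

Where should the hydrogen sit? The forecaster expected a product that is better off than the cumulated reactant, and it thought this would pull the saddle point slightly toward the reactant side. The hydrogen was therefore expected to stand roughly between its two carbons and somewhat closer to C9. The forecaster concluded that the transition state would be central.

Now the calculation, and before any number, whose numbers are these? The RGD1 data set gives the energies, at B3LYP-D3/TZVP; ours, on the set's geometries, are the bond orders and charges, at B3LYP-D3(BJ)/def2-SVP; the set assigned the saddle point to this reaction with a trained classifier, and it reports no path followed from it at a DFT level. On the convention for the energies: barriers are counted from the separate reactants, each as the data set optimised it on its own; unless something else is named they are given in electronic energy, in the gas phase, at B3LYP-D3/TZVP. One more definition is needed: by bond order is meant the Wiberg bond order in the IAO basis, by charge the IAO charge, at B3LYP-D3(BJ)/def2-SVP on the data set's geometries.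

How long are the three bonds at the saddle point? The geometry shows lengths of 1.33 Å for C4-H9 and 2.38 Å for C7-C8 and 1.40 Å for C9-H9 at the transition state. The guess that the hydrogen would stand somewhat closer to C9 did not hold: it is slightly closer to C4. How much bonding do these lengths carry? The calculation gives a C4-H9 bond order of 0.50, a C9-H9 bond order of 0.42 and a C7-C8 bond order of 0.29. On the two bonds to hydrogen: at the transition state, C9-H9 and C4-H9 are about equally far along. On the two forming bonds: C4-H9 is further along than C7-C8 at the transition state. In shares of the whole change, C4-H9 stands at 52% of its change in bond order at the transition state, and C7-C8 stands at 31% of its change in bond order. For the breaking bond, C9-H9 stands at 56% of its change in bond order. As an average, the three forming and breaking bonds have made 46% of their change in bond order on average.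

Does the hydrogen carry charge? The calculation gives H9 with a charge of 0.15 e, between C9 with a charge of -0.08 e and C4 with a charge of -0.35 e.

How high is the saddle point? The calculation gives a 36.2 kcal/mol barrier in electronic energy at B3LYP-D3/TZVP in the gas phase (above the separate reactants, each as the data set optimised it on its own). What lies on the product side? The calculation gives a reaction energy in electronic energy at B3LYP-D3/TZVP in the gas phase (between the molecules of the two sides, each as the data set optimised it on its own) that comes to -36.6 kcal/mol. For the way back it gives a reverse barrier in electronic energy at B3LYP-D3/TZVP in the gas phase (above the product as the data set optimised it on its own) that comes to 72.8 kcal/mol.

The verdicts remain, item by item. On the barrier: the blind forecast of 33.0 kcal/mol for the barrier in electronic energy at B3LYP-D3/TZVP in the gas phase (above the separate reactants, each as the data set optimised it on its own) came out 3.2 kcal/mol too low. On the forming bond to hydrogen: the blind forecast of 1.48 Å for C4-H9 at the transition state came out 0.15 Å too long, which counts as a hit. On the breaking bond to hydrogen: the forecast of 1.30 Å for C9-H9 came out 0.10 Å too short, which counts as a hit. On the look of the saddle point: the blind forecast that the transition state would be central holds: the saddle point is central.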